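`COC(=O)C[N+:5](=[CH2:8])[O-:9].[CH:4]#[CH:6]`

N5 bears three groups: the methylene end C8, joined to it by a double bond, the oxygen O9 with a negative formal charge, and a methylene that leads on to a methyl ester. N5 itself carries the positive formal charge. C4 and C6 of the other molecule each carry one hydrogen and nothing else. The step as drawn is `COC(=O)C[N+:5](=[CH2:8])[O-:9].[CH:4]#[CH:6]>>COC(=O)C[N:5]1[CH2:8][CH:4]=[CH:6][O:9]1`.

As drawn, from left to right, this step is a 1,3-dipolar cycloaddition of a nitrone to an alkyne.

What has to change? Two bonds form, C8-C4 and O9-C6, and the reacting atoms make a ring of five atoms at the transition state. C8-N5 drops to a single bond, and C4-C6 drops to a double bond.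

How high should the climb be? The forecaster reasoned that the alkyne offers no activation because no substituent brings its orbitals into close match with those of the dipole. The forecaster expected a barrier a bit above that of an electron-poor alkyne.

How much energy should the step give off? The forecaster reasoned that two pi bonds would be traded for two new single bonds, and it expected a strongly exothermic step. The forecaster mistakenly thought that bending the linear triple bond would add to this, though such bending in itself costs energy.

What does the climb come to? Any number needs a convention first: unless something else is named, an energy here is an electronic energy at ωB97M-V/def2-TZVP on geometries from B3LYP-D3(BJ)/def2-SVP in the gas phase and a barrier is counted from the separated molecules. The calculation gives a barrier of 11.3 kcal/mol in electronic energy above the separated molecules at ωB97M-V/def2-TZVP//B3LYP-D3(BJ)/def2-SVP in the gas phase. The blind forecast of 14.0 kcal/mol for the barrier in electronic energy above the separated molecules at ωB97M-V/def2-TZVP//B3LYP-D3(BJ)/def2-SVP in the gas phase lies 2.7 kcal/mol over the calculated value.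

Is there another place to start counting? The minimum at the reactant end of the path is a complex of the two partners, and counting there yields a barrier of 16.0 kcal/mol in electronic energy above the complex of the two partners at ωB97M-V/def2-TZVP//B3LYP-D3(BJ)/def2-SVP in the gas phase.

How far apart do the two zeros lie? Counted from the complex of the two partners the barrier in electronic energy at B3LYP-D3(BJ)/def2-SVP in the gas phase is 7.1 kcal/mol higher than counted from the separated molecules. One caution: in a basis of this size each partner borrows the other's basis functions once the two are close, which lowers the complex and the transition state by a few kcal/mol against the separated molecules (basis-set superposition).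

What do other levels make of the same saddle point? Level after level on the same structures (the saddle point and the minima on both sides, from B3LYP-D3(BJ)/def2-SVP), the barrier in electronic energy above the separated molecules in the gas phase reads 6.1 kcal/mol at B3LYP-D3(BJ)/def2-SVP, 4.7 kcal/mol at B3LYP-D3(BJ)/6-31G(d), 4.9 kcal/mol at PBE0-D3(BJ)/def2-SVP, 9.1 kcal/mol at ωB97X-D/def2-SVP and 11.3 kcal/mol at ωB97M-V/def2-TZVP. With the functional kept and the basis changed, going from B3LYP-D3(BJ)/def2-SVP to B3LYP-D3(BJ)/6-31G(d)//B3LYP-D3(BJ)/def2-SVP, in electronic energy in the gas phase, lowers the barrier, counted from the separated molecules, by 1.4 kcal/mol. With the basis kept and the functional changed, going from B3LYP-D3(BJ)/def2-SVP to PBE0-D3(BJ)/def2-SVP//B3LYP-D3(BJ)/def2-SVP, in electronic energy in the gas phase, lowers the barrier, counted from the separated molecules, by 1.2 kcal/mol. A second change of functional gives a shift of the opposite sign: going from B3LYP-D3(BJ)/def2-SVP to ωB97X-D/def2-SVP//B3LYP-D3(BJ)/def2-SVP, in electronic energy in the gas phase, raises the barrier, counted from the separated molecules, by 3.0 kcal/mol.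

Where does the step lead? The calculation reports a -53.5 kcal/mol reaction energy in electronic energy between the separate, relaxed molecules of the two sides at ωB97M-V/def2-TZVP//B3LYP-D3(BJ)/def2-SVP in the gas phase. The path shows a -48.8 kcal/mol reaction energy in electronic energy between the minima at the two ends of the path at ωB97M-V/def2-TZVP//B3LYP-D3(BJ)/def2-SVP in the gas phase. The same path also shows a -47.3 kcal/mol reaction energy in electronic energy between the minima at the two ends of the path at B3LYP-D3(BJ)/def2-SVP in the gas phase. The blind forecast of -52.0 kcal/mol for the reaction energy in electronic energy between the separate, relaxed molecules of the two sides at ωB97M-V/def2-TZVP//B3LYP-D3(BJ)/def2-SVP in the gas phase lies 1.5 kcal/mol over the calculated value and counts as a hit.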